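As drawn, `[CH2:6]=[CH:4][CH2:13][O:7][c:5]1[cH:3][cH:8][c:10](COC)[cH:11][cH:1]1` is a benzene ring that carries an allyloxy group on C5 and a methoxymethyl group on C10, the ring position opposite C5. C3 and C1, the ring carbons next to C5, each bear a hydrogen. The allyl chain runs from O7 through C13 and C4 to the terminal methylene C6. In the product `[CH2:13]=[CH:4][CH2:6][C@H:3]1[CH:8]=[C:10](COC)[CH:11]=[CH:1][C:5]1=[O:7]` the bond C3-C6 forms and O7-C13 breaks. C5-O7 and C4-C13 rise to double bonds, C4-C6 drops to a single bond, and C3 is left as a tetrahedral carbon bearing the allyl group. Six labelled atoms, C13, O7, C5, C3, C6 and C4, make up the ring at the transition state, which has the chair shape.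

The forecaster reasoned that the ring would give up its cyclic stabilization on the way to the dienone. It thought that the new carbonyl group and the exchange of a carbon-oxygen for a carbon-carbon single bond would repay only part of that cost, so the step was expected to be uphill. The forecaster argued that disrupting the ring's pi system while bonding develops at C3 should make the barrier higher than in aliphatic counterparts. The methoxymethyl group was expected to leave both quantities almost untouched, since the forecaster judged it a saturated substituent out of conjugation with the ring.

A convention is needed for what comes next: energies are given in electronic energy at ωB97M-V/def2-TZVP//B3LYP-D3(BJ)/def2-SVP in the gas phase, unless something else is named, and a barrier is counted from the reactant at its lowest located minimum. For the climb to the saddle point the calculation gives a 39.9 kcal/mol barrier in electronic energy above the reactant at its lowest located minimum at ωB97M-V/def2-TZVP//B3LYP-D3(BJ)/def2-SVP in the gas phase. The blind forecast of 32.0 kcal/mol for the barrier in electronic energy above the reactant at its lowest located minimum at ωB97M-V/def2-TZVP//B3LYP-D3(BJ)/def2-SVP in the gas phase came out 7.9 kcal/mol too low. On the balance between the two sides, the blind forecast of 11.0 kcal/mol for the reaction energy in electronic energy between the separate, relaxed molecules of the two sides at ωB97M-V/def2-TZVP//B3LYP-D3(BJ)/def2-SVP in the gas phase came out 2.9 kcal/mol too high.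

The same saddle point can be quoted in other kinds of energy. Zero-point energy is the vibrational energy that a molecule keeps even in its lowest vibrational state. With this term included one obtains a 38.5 kcal/mol barrier in electronic energy with zero-point energy above the reactant at its lowest located minimum at ωB97M-V/def2-TZVP//B3LYP-D3(BJ)/def2-SVP in the gas phase. The thermal terms then lead to a 38.1 kcal/mol barrier in enthalpy above the reactant at its lowest located minimum at ωB97M-V/def2-TZVP//B3LYP-D3(BJ)/def2-SVP in the gas phase. Next in the series stands a 39.6 kcal/mol barrier in free energy (harmonic, 1 atm) above the reactant at its lowest located minimum at ωB97M-V/def2-TZVP//B3LYP-D3(BJ)/def2-SVP in the gas phase. With the other treatment of the low modes the computed value is a 39.1 kcal/mol barrier in free energy (low modes after Grimme, 1 atm) above the reactant at its lowest located minimum at ωB97M-V/def2-TZVP//B3LYP-D3(BJ)/def2-SVP in the gas phase. Changing the standard state yields a 39.6 kcal/mol barrier in free energy (harmonic, 1 M) above the reactant at its lowest located minimum at ωB97M-V/def2-TZVP//B3LYP-D3(BJ)/def2-SVP in the gas phase.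

There remains the level of theory: keeping the structures of the saddle point and of the minima on both sides as B3LYP-D3(BJ)/def2-SVP gave them, the barrier in electronic energy above the reactant at its lowest located minimum in the gas phase is 34.2 kcal/mol at B3LYP-D3(BJ)/def2-SVP, 32.2 kcal/mol at B3LYP-D3(BJ)/6-31G(d), 32.0 kcal/mol at B3LYP-D3(BJ)/def2-TZVP, 39.7 kcal/mol at M06-2X/6-311+G(d,p) and 39.9 kcal/mol at ωB97M-V/def2-TZVP. Against the geometry's own level, going from B3LYP-D3(BJ)/def2-SVP to B3LYP-D3(BJ)/def2-TZVP//B3LYP-D3(BJ)/def2-SVP, in electronic energy in the gas phase, lowers the barrier, counted from the reactant at its lowest located minimum, by 2.3 kcal/mol. In the other direction, going from B3LYP-D3(BJ)/def2-SVP to M06-2X/6-311+G(d,p)//B3LYP-D3(BJ)/def2-SVP, in electronic energy in the gas phase, raises the barrier, counted from the reactant at its lowest located minimum, by 5.5 kcal/mol.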